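In the reactant `Fc1c[cH:6][cH:8][cH:4][c:11]1[O:3][CH2:9][CH:7]=[CH2:1]` the ether oxygen O3 sits on ring carbon C11, which has a fluorine-bearing carbon on one side and C4, bearing a hydrogen, on the other. O3 carries an allyl group: the methylene C9, then C7, then the terminal methylene C1. The product `FC1=C[CH:6]=[CH:8][C@@H:4]([CH2:1][CH:7]=[CH2:9])[C:11]1=[O:3]` holds the allyl group on C4, now joined through C1, and O3 has become a carbonyl oxygen on C11.

Reading the two drawings against each other gives the changes. C4-C1 forms and O3-C9 breaks. C11-O3 rises to a double bond, and C9-C7 rises to a double bond, while C7-C1 drops to a single bond. C4 becomes a stereocentre with four substituents, and the six-membered carbocycle is drawn as a cyclohexadienone. At the saddle point six of the labelled atoms, C1, C7, C9, O3, C11 and C4, form a ring of boat shape, and the change in the C8-C6 bond lies outside that ring.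

The saddle point and the minima on both sides were optimised at B3LYP-D3(BJ)/def2-SVP in the gas phase; the other levels are single points on those structures. How high is the barrier, and by how much does the number differ when another level is named? As a convention, energies are given in electronic energy at B3LYP-D3(BJ)/def2-SVP in the gas phase, unless something else is named, and a barrier is counted from the reactant at its lowest located minimum.

The shifts come before the barriers, the other basis set being taken ahead of the other functional. For this saddle point, going from B3LYP-D3(BJ)/def2-SVP to B3LYP-D3(BJ)/def2-TZVP//B3LYP-D3(BJ)/def2-SVP, in electronic energy in the gas phase, lowers the barrier, counted from the reactant at its lowest located minimum, by 2.2 kcal/mol. With the basis set of the optimisation kept, going from B3LYP-D3(BJ)/def2-SVP to PBE0-D3(BJ)/def2-SVP//B3LYP-D3(BJ)/def2-SVP, in electronic energy in the gas phase, raises the barrier, counted from the reactant at its lowest located minimum, by 3.9 kcal/mol.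

The barriers themselves stand in the same order of levels: with the saddle point and the minima on both sides kept as optimised at B3LYP-D3(BJ)/def2-SVP, the barrier in electronic energy above the reactant at its lowest located minimum in the gas phase comes to 36.7 kcal/mol at B3LYP-D3(BJ)/def2-SVP, 34.4 kcal/mol at B3LYP-D3(BJ)/def2-TZVP and 40.6 kcal/mol at PBE0-D3(BJ)/def2-SVP.

What separates the cyclohexadienone from the ether in energy? At the level of the optimisation the calculation finds a 10.5 kcal/mol reaction energy in electronic energy between the separate, relaxed molecules of the two sides at B3LYP-D3(BJ)/def2-SVP in the gas phase. The second level yields a 9.7 kcal/mol reaction energy in electronic energy between the separate, relaxed molecules of the two sides at B3LYP-D3(BJ)/def2-TZVP//B3LYP-D3(BJ)/def2-SVP in the gas phase. The third level comes to a 10.2 kcal/mol reaction energy in electronic energy between the separate, relaxed molecules of the two sides at PBE0-D3(BJ)/def2-SVP//B3LYP-D3(BJ)/def2-SVP in the gas phase.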